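How far along its path does the saddle point of this step lie, and does the step go with others of its kind?

Let us start at the reactant end of the path, before any bond has started to change, and take the structures one at a time. The step as drawn is `CC[N+:4](=[CH2:6])[O-:8].C[N:5]=[CH2:9]>>CC[N:4]1[CH2:6][N:5](C)[CH2:9][O:8]1`. The step drawn here, read from left to right, is a 1,3-dipolar cycloaddition of a nitrone to an imine.

Look at the nitrone, `CC[N+:4](=[CH2:6])[O-:8]`. N4 is its central atom. It carries an ethyl group, a double bond to the methylene carbon C6, and a single bond to O8. The drawing gives N4 a formal positive charge and O8 a formal negative charge. So the nitrone brings a chain of three atoms, C6, N4 and O8, and the two ends of that chain, C6 and O8, are the atoms that take up new bonds.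

Now the imine, `C[N:5]=[CH2:9]`. N5 carries a methyl group and a double bond to the methylene carbon C9. This molecule brings two reacting atoms, N5 and C9. Among all the reacting atoms, the ethyl group on N4 and the methyl group on N5 are the only carbon groups; C6 and C9 each bear two hydrogens.

Next, see which end meets which. The methylene carbon of the nitrone goes to the nitrogen of the imine, and the oxygen of the nitrone goes to the methylene carbon of the imine. C6-N5 forms, and O8-C9 forms. Two bonds form, and no bond breaks. C6-N4 drops to a single bond, and N5-C9 drops to a single bond. N4 and O8 stay joined to each other.

The product is `CC[N:4]1[CH2:6][N:5](C)[CH2:9][O:8]1`. Walk around its ring of five atoms: N4, C6, N5, C9, O8, and back to N4. The ethyl group stays on N4 and the methyl group stays on N5. C6 now stands between two nitrogens, C9 stands between N5 and O8, and the formal charges are gone.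

Between these two ends lies the saddle point, where the five reacting atoms form a ring and the shape is endo.

How far a bond has come means the share that it has made of its change in Wiberg bond order between the path's two ends; energies are electronic, at B3LYP-D3(BJ)/def2-SVP, in the gas phase, counted from the complex of the two partners. The step has a barrier of 11.9 kcal/mol and a reaction energy of -16.1 kcal/mol. At the saddle point C6-N5 measures 1.95 Å (bond order 0.45) and O8-C9 measures 2.16 Å (bond order 0.33). At the saddle point the two forming bonds have come 39% of their way on the mean; its class, 39 steps computed alike, has a median of 44%, with eight of ten from 39% to 47%: this step lies at the lower edge of that span, within a point of its end. Cut in two at their median reaction energy, -12.6 kcal/mol, these steps part so: the more downhill half has its saddle points at a median of 43%, the other half at 46%: in this class the bonds have come less far at the saddle points of the more downhill steps; this step is of the more downhill half. Its class beside two others computed alike, in the order of their median reaction energies; each gives that median and the median of how far the bonds have come at the saddle points: a 1,3-dipolar cycloaddition of a nitrone to an alkyne, 228 steps: -43.2 kcal/mol, 31%; this step's class, 39 steps: -12.6 kcal/mol, 44%; a [2+2] cycloreversion of a beta-lactone to a ketene and a carbonyl compound, 164 steps: +25.2 kcal/mol, 62%. In this step's class the bonds have come within 5 points of the class's median in eight of ten or more of the steps: so much to allow for on a next step of the class; less far the more downhill that next step is.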